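What happens at the bonds when this alpha-oxoketene meets the alkyne, and what can I say about the barrier of a step like it?

Start with the groups at the reacting atoms, which you can read straight from the drawing: `Clc1cccc([C:3]([CH:6]=[C:5]=[O:4])=[O:10])c1.C[C:7]#[CH:1]>>C[c:7]1[o:10][c:3](-c2cccc(Cl)c2)[cH:6][c:5](=[O:4])[cH:1]1`. The step drawn here, read from left to right, is a [4+2] cycloaddition of an alpha-oxoketene with an alkyne to a 4H-pyran-4-one. In the ketene `[O:4]=[C:5]=[CH:6][C:3](=[O:10])c1cccc(Cl)c1`, C3 carries a phenyl ring with a chlorine in the meta position, and it holds the carbonyl oxygen O10 by a double bond. Next to C3 stands C6, which bears one hydrogen and is double-bonded to C5, and C5 is double-bonded in turn to O4. C5 carries no hydrogen. The alkyne `[CH:1]#[C:7]C` has a methyl group on C7 and a hydrogen on C1, with a triple bond between those two carbons. Two bonds form, each between the two molecules: O10-C7 joins the carbonyl oxygen to the methyl-bearing alkyne carbon, and C5-C1 joins the central ketene carbon to the hydrogen-bearing alkyne carbon. The new ring in `C[c:7]1[cH:1][c:5](=[O:4])[cH:6][c:3](-c2cccc(Cl)c2)[o:10]1` has six members, one of them oxygen. Within it, O10-C3 drops to a single bond, C3-C6 rises to a double bond, and C6-C5 drops to a single bond. C7-C1, a triple bond in the alkyne, is a double bond in the new ring. O10 now stands between C3 and C7, the carbons that bear the chlorophenyl ring and the methyl group.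

Every barrier is taken from the separated molecules; all barriers rest on electronic energies from B3LYP-D3(BJ)/def2-SVP; the geometries are those optimised in the gas phase, and a solvent model enters by single-point energies on them. For this step a barrier of 11.9 kcal/mol in the gas phase stands beside one of 14.2 kcal/mol in a conductor-like polarizable continuum model of acetonitrile: a change of +2.3 kcal/mol. Looking at all 277 counted steps of this class, the barrier shifts by a median of +2.6 kcal/mol, in eight of ten steps by +1.4 kcal/mol to +3.3 kcal/mol; this step belongs to those counted and lies within that span. If a further step of this class is in question, its barrier in the gas phase plus 2.6 kcal/mol stands for the one in the conductor-like model of acetonitrile, plus or minus 1.2 kcal/mol, the farthest that the span runs from its median; what the margin covers is the shift's spread among the counted steps, not a model's error. For the step at hand, 11.9 kcal/mol plus 2.6 kcal/mol gives 14.5 kcal/mol; the calculation in the conductor-like model of acetonitrile gives 14.2 kcal/mol, a distance of 0.3 kcal/mol, inside the margin; without the 2.6 kcal/mol of the rule the gap is 2.3 kcal/mol. With the geometries unchanged, a better level, ωB97M-V/def2-TZVP, gives this step a gas-phase barrier of 19.5 kcal/mol.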